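The question: in the step `Br[C:4]([CH:2]=[CH2:6])=[CH2:7].COC(=O)[C:1](Cl)=[CH2:8]>>COC(=O)[C@@:1]1(Cl)[CH2:7][C:4](Br)=[CH:2][CH2:6][CH2:8]1`, which bonds change between which atoms, and how high is its barrier?

In `Br[C:4]([CH:2]=[CH2:6])=[CH2:7]` a bromine atom sits on C4, an inner carbon of the chain C7, C4, C2, C6. Double bonds join C7 to C4 and C2 to C6, and the single bond C2-C4 links the two. C2 bears one hydrogen, and C6 and C7 are the methylene ends of this diene. In `COC(=O)[C:1](Cl)=[CH2:8]` C1 carries a chlorine atom and a methyl ester group, attached through the carbonyl carbon. C1 is doubly bonded to C8, a methylene end with no substituent.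

The step drawn here, read from left to right, is a Diels-Alder reaction.

Two bonds form. C6-C8 joins one end of the diene to the methylene end of the alkene, and C7-C1 joins the other end of the diene to the carbon that bears chlorine and the ester group. C4-C7 and C6-C2, double in the diene, each drop to a single bond, and C8-C1 drops to a single bond as well. C2-C4, single in the diene, rises to a double bond. The bromine, the chlorine and the ester group remain on their carbons. At the transition state the reacting atoms C1, C7, C4, C2, C6 and C8 form a ring of six atoms; this transition state is endo, with the ester's carbonyl group s-cis to the reacting double bond C8-C1.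

The product `COC(=O)[C@:1]1(Cl)[CH2:8][CH2:6][CH:2]=[C:4](Br)[CH2:7]1` has a new ring of six carbons. C4 now bears bromine on the ring's double bond to C2, and C1 bears chlorine, the ester group, C7 and C8.

Gas phase, electronic energies, barriers from the separated molecules; the geometries come from B3LYP-D3(BJ)/def2-SVP. At M06-2X/def2-TZVP this step's barrier is 16.5 kcal/mol, at ωB97M-V/def2-TZVP 17.2 kcal/mol: a move by +0.7 kcal/mol. In its class, 3,831 steps computed alike, the same change comes to +0.7 kcal/mol in the median and to between -0.2 kcal/mol and +1.2 kcal/mol in eight of ten: this step lies inside that span. The barrier at M06-2X/def2-TZVP with the class's median added came within 0.9 kcal/mol of the barrier at ωB97M-V/def2-TZVP in eight of ten or more of these steps: allow for as much on a next step of the class. For this step too the sum came within the allowance: 17.2 kcal/mol, 0.0 kcal/mol from its barrier at ωB97M-V/def2-TZVP.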